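The bonds to be made and broken are read from the reaction as drawn, `FC(F)(F)[C:3]#[N+:6][O-:9].C/[CH:8]=[N:5]/C>>C[C@@H:8]1[O:9][N:6]=[C:3](C(F)(F)F)[N:5]1C`. As drawn, from left to right, this step is a 1,3-dipolar cycloaddition of a nitrile oxide to an imine. Two bonds form: C3-N5 joins the nitrile carbon to the imine nitrogen, and O9-C8 joins the oxide oxygen to the imine carbon. The drawing shows no atom pair parted outright. The left side holds two molecules. The nitrile oxide is an open chain of C3, N6 and O9, with a triple bond C3-N6, a formal positive charge on N6 and a formal negative charge on O9; a trifluoromethyl group sits on C3. The imine carries its double bond between N5 and C8 and is drawn as the E isomer, with a methyl group on N5 and a methyl group and a hydrogen on C8. The right side holds one molecule, neutral at every atom as drawn, built on a five-membered ring of C3, N5, C8, O9 and N6. In that ring N5-C8 drops to a single bond, and C3-N6 is drawn as a double bond, the one double bond of the ring. C8 is a stereocentre of the product, drawn in one configuration.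

A single level serves throughout, B3LYP-D3(BJ)/def2-SVP in the gas phase, for geometries and harmonic frequencies too; throughout this class two molecules become one; each reaction energy is the difference between the separate, relaxed molecules of the two sides: what the product side has, less what the reactant side has. A correction of +4.1 kcal/mol leads from this step's reaction energy of -45.6 kcal/mol in electronic energy to -41.5 kcal/mol with zero-point energy. Every vibration keeps some energy even at absolute zero, its zero-point energy; one molecule made from two has more vibrations than the two had together. Whatever the class, over 22,029 computed steps in which two molecules become one, the largest with 28 non-hydrogen atoms, the median of the corrections is +4.5 kcal/mol and four in five fall between +3.4 kcal/mol and +5.6 kcal/mol; a step of an unknown class can go by this: add 4.5 kcal/mol to its electronic reaction energy, give or take 1.1 kcal/mol. That count is mostly of cycloadditions, though, and a whole class of any kind can lie outside its margin. In this one class 74 steps are counted: median correction +4.1 kcal/mol, four fifths of them between +3.5 kcal/mol and +5.0 kcal/mol; this step's own correction lies inside that range. On a further step of the class the estimate of the reaction energy with zero-point energy is its electronic reaction energy plus 4.1 kcal/mol, give or take 0.9 kcal/mol (how far that range reaches from its median); what the margin covers is the correction's spread, not the error of a reaction energy. For this step the count of molecules alone leads to -41.1 kcal/mol, the calculation to -41.5 kcal/mol: a gap of 0.4 kcal/mol, inside the count's margin of 1.1 kcal/mol. With the class's median, -45.6 kcal/mol plus 4.1 kcal/mol, the estimate for this step, -41.5 kcal/mol, meets the computed value to the tenth; on this step the class's rule is the closer of the two.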